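At the reactant end of the path stands `C1CCC([C:5](/[CH:3]=[CH:8]\[CH:6]=[CH2:1])=[O:9])C1`, with every bond as drawn. A cyclopentyl ring hangs on the carbonyl carbon C5. From C5 a chain of four carbons runs out: C3, C8, C6 and the terminal methylene carbon C1. The carbonyl oxygen is O9.

The product is `C1CCC([C:5]2=[CH:3][CH:8]=[CH:6][CH2:1][O:9]2)C1`. Comparing the two drawings shows what has to happen. O9 and C1 are the two ends of a chain of six atoms, and C1-O9 forms, so a six-membered ring closes. Inside that chain the drawn double bonds all shift by one place. C1-C6 drops to a single bond, and C6-C8 rises to a double bond. C8-C3 drops to a single bond, and C3-C5 rises to a double bond. C5-O9 drops to a single bond. The cyclopentyl ring takes no part in any of this.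

Several things are open. Does the ring closure run through in one go, or does it pause on the way? How long is the C1-O9 contact where the bond changes set in, and what has the molecule paid in energy by then? Where on the way does the transition state lie, and how high is it? What is left to do at the far end?

Two conventions are needed to follow the path. For the energies, unless something else is named, an energy here is an electronic energy at B3LYP-D3(BJ)/def2-SVP in the gas phase, and a barrier is counted from the minimum at the reactant end of the path. For the bonding, the bond orders are of Wiberg's kind, in the IAO basis and the charges are IAO charges.

The question of pauses comes up at once, and in the calculation the path has a single stage.

Now to the beginning of that stretch, with an eye on the gap between the methylene carbon and the carbonyl oxygen. 4% into the stretch of the path in which the bonds change, the electronic energy at B3LYP-D3(BJ)/def2-SVP in the gas phase stands at 11.7 kcal/mol above the minimum at the reactant end of the path; C1-O9 is 2.31 Å long (bond order 0.10).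

The next thing to look for is the top of the profile. On its place, the transition state comes at 44% of the stretch of the path in which the bonds change. As for its character, judged by how far the bond changes have come, the transition state is early.

How high is that top? The path's own profile has a 16.6 kcal/mol barrier in electronic energy above the minimum at the reactant end of the path at B3LYP-D3(BJ)/def2-SVP in the gas phase. A second energy evaluation on the same geometries yields a 16.8 kcal/mol barrier in electronic energy above the minimum at the reactant end of the path at ωB97M-V/def2-TZVP//B3LYP-D3(BJ)/def2-SVP in the gas phase.

How far along is the new bond when the top has been passed? According to the computed bond orders, C1-O9 is half changed at 53% of the stretch of the path in which the bonds change.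

What remains is the product end, where the ring is to be judged by the length and order of its new carbon-oxygen link. 97% into the stretch of the path in which the bonds change, the electronic energy at B3LYP-D3(BJ)/def2-SVP in the gas phase stands at 2.1 kcal/mol above the minimum at the reactant end of the path; C1-O9 is 1.50 Å long (bond order 0.88).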